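`NC(=O)/[CH:8]=[CH:5]/[CH:2]=[CH:6]/COC[CH:4]=[CH2:3]`

Two bonds have to be made in this step, C6-C4 and C8-C3, and the reaction as drawn is `NC(=O)/[CH:8]=[CH:5]/[CH:2]=[CH:6]/COC[CH:4]=[CH2:3]>>NC(=O)[C@H:8]1[CH2:3][C@H:4]2COC[C@H:6]2[CH:2]=[CH:5]1`. As drawn, from left to right, this step is an intramolecular Diels-Alder reaction. Reading the left side from the amide end, C8 carries the amide group and is double-bonded to C5, C5 is joined to C2, and C2 is double-bonded to C6. From C6 a methylene, an ether oxygen and a second methylene lead along the chain to C4, which is double-bonded to the terminal carbon C3. The double bonds have to move as well: C5-C8 drops to a single bond, C6-C2 drops to a single bond, C4-C3 drops to a single bond, and C2-C5 rises to a double bond. The right side of the drawing has a six-membered carbon ring with one double bond, fused to a five-membered ring that holds the oxygen. The amide group stays on its carbon, and the ether link ends up inside the five-membered ring.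

For a chemist planning this tether, three things are open: where the top of the climb sits, how high it is, and how the two new bonds share the work. Before any figures, energies are given in electronic energy at B3LYP-D3(BJ)/def2-SVP in the gas phase and a barrier is counted from the minimum at the reactant end of the path, unless something else is named. Also, the charges are IAO charges and the bond orders are of Wiberg's kind, in the IAO basis.

Where does the transition state lie? 46% of the stretch of the path in which the bonds change lies before the transition state. The bonds to watch there are C6-C4 and C8-C3. 46% into the stretch of the path in which the bonds change, the electronic energy at B3LYP-D3(BJ)/def2-SVP in the gas phase stands at 16.8 kcal/mol above the minimum at the reactant end of the path; C6-C4 is 2.24 Å long (bond order 0.34), C8-C3 is 2.24 Å long (0.36). The ring fusion at this transition state is cis, and the non-reacting carbonyl group on C8 is s-cis, its oxygen on the same side of its bond to C8 as the double bond C5-C8.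

How high is the climb? The calculation gives a 16.8 kcal/mol barrier in electronic energy above the minimum at the reactant end of the path at B3LYP-D3(BJ)/def2-SVP in the gas phase. Beside it stands a 21.6 kcal/mol barrier in electronic energy above the minimum at the reactant end of the path at ωB97M-V/def2-TZVP//B3LYP-D3(BJ)/def2-SVP in the gas phase.

Do C6-C4 and C8-C3 change together or one after the other? Along the path C8-C3 and C6-C4 change together. Which of the two has come further at the transition state? C8-C3 and C6-C4 are about equally far along at the transition state. How far have the bond changes come by then? Judged by how far the bond changes have come at the transition state, 36% on average (under 40% early, over 60% late), the transition state is early; the per cent of the stretch says where it lies on the way, which is another measure. Along the path the bonds change in one stage.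

Now take C6-C4 and C8-C3 on the far side of the top. 97% into the stretch of the path in which the bonds change, the electronic energy at B3LYP-D3(BJ)/def2-SVP in the gas phase stands at 23.0 kcal/mol below the minimum at the reactant end of the path; C6-C4 is 1.68 Å long (bond order 0.91), C8-C3 is 1.68 Å long (0.93). Note that the path goes on beyond the point at 97% of that stretch: the energy there is still 12.9 kcal/mol above the minimum at the product end of the path. Overall, the calculation comes to a -35.9 kcal/mol reaction energy in electronic energy between the minima at the two ends of the path at B3LYP-D3(BJ)/def2-SVP in the gas phase.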